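`CC(=O)OC[C:9]1=[CH:5][C@H:3](C)[S:1](=O)(=O)[CH2:2]1`

What happens to the loss of sulfur dioxide from this ring when the group on C9 changes from acetoxymethyl to difluoromethyl? Let us put the two reactants on the board, `CC(=O)OC[C:9]1=[CH:5][C@H:3](C)[S:1](=O)(=O)[CH2:2]1` and `C[C@H:3]1[CH:5]=[C:9](C(F)F)[CH2:2][S:1]1(=O)=O`. Each reactant is a five-membered ring. S1 sits between C2 and C3, a methyl group stays on C3 in both, and C5 and C9 carry the double bond. Both varied groups reach C9 through a carbon atom. In the acetoxymethyl group that carbon bears the oxygen of an ester, and in the difluoromethyl group it bears two fluorines.

The acetoxymethyl case runs `CC(=O)OC[C:9]1=[CH:5][C@H:3](C)[S:1](=O)(=O)[CH2:2]1>>CC(=O)OC[C:9](/[CH:5]=[CH:3]/C)=[CH2:2].O=[S:1]=O`. C3-S1 breaks and C2-S1 breaks. C3-C5 rises to a double bond, C9-C2 rises to a double bond, and C5-C9 drops to a single bond. The change therefore sits on a reacting atom: C9 keeps all its neighbours, yet two of its bonds change order. C9 is joined directly to C2, the carbon on one of the breaking bonds, and it reaches C3, the carbon on the other, through C5.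

That leaves us with two things to ask. How high is the barrier in each member? And what do the transition states look like once we set them next to each other?

Energies come first. The level is ωB97M-V/def2-TZVP//B3LYP-D3(BJ)/def2-SVP in the gas phase and the energies are given in electronic energy, unless something else is named; a barrier is counted from the reactant at its lowest located minimum. In the calculation, going from the acetoxymethyl member to the difluoromethyl member raises the barrier in electronic energy above the reactant at its lowest located minimum at ωB97M-V/def2-TZVP//B3LYP-D3(BJ)/def2-SVP in the gas phase by 1.8 kcal/mol, from 30.7 kcal/mol to 32.5 kcal/mol.

Now for the saddle points, where we need one more convention. Charges are IAO charges and bond orders are Wiberg bond orders in the IAO basis, at B3LYP-D3(BJ)/def2-SVP. We begin with C2-S1, the breaking bond nearest the changed group, and then take C3-S1. How far have these two bonds travelled, and what charges sit on the atoms they join? The calculation finds that the two members are about the same in the mean share of their change in bond order that the two breaking bonds have made, the charge on C3, the charge on C2 and the charge on S1, all at the transition state.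

Where does each saddle point stand on its path? Here, the transition state is central in both members. Within the difluoromethyl member, which of the two breaking bonds has gone further? In the optimised structure, C3-S1 is further along than C2-S1 at the transition state of the difluoromethyl member. And how evenly do the bonds change in each member? Computed side by side, the synchronicity at the transition state of the acetoxymethyl member, 0.87, is larger than that at the transition state of the difluoromethyl member, 0.81.

Where does each step end, with the diene and sulfur dioxide apart? The acetoxymethyl member has a reaction energy for the acetoxymethyl member of 17.7 kcal/mol in electronic energy between the separate, relaxed molecules of the two sides at ωB97M-V/def2-TZVP//B3LYP-D3(BJ)/def2-SVP in the gas phase. The difluoromethyl member has a reaction energy for the difluoromethyl member of 16.7 kcal/mol in electronic energy between the separate, relaxed molecules of the two sides at ωB97M-V/def2-TZVP//B3LYP-D3(BJ)/def2-SVP in the gas phase.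

Finally, we return to the barriers and look at them with the method that gave the geometries. There, the barrier in electronic energy above the reactant at its lowest located minimum at B3LYP-D3(BJ)/def2-SVP in the gas phase for the acetoxymethyl member, 16.2 kcal/mol, is lower than that for the difluoromethyl member, 19.2 kcal/mol.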